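Question: how does `O=[C:6]=[O:8]` insert into the carbon-oxygen bond of `C=[CH:4][O:9]N` to give `C=COC(=O)ON`, how high is the barrier, and what does the transition state look like?

The forecaster could see the drawn structures, the list of bonds that change, the level of theory and the medium. It could see no energy, no length and no bond order from the calculation. The drawn structures say this much. Partner A is `O=[C:6]=[O:8]`, which bears C6 and O8, and partner B is `C=[CH:4][O:9]N`, which bears C4 and O9. The labelled reaction is `O=[C:6]=[O:8].C=[CH:4][O:9]N>>C=[CH:4][O:8][C:6](=O)[O:9]N`. C6-O9 forms. C4-O8 forms as well. C4-O9 breaks. The four reacting atoms C4, O9, C6 and O8 make up a ring of four atoms at the transition state, and the nitrogen stays on O9 throughout.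

From this the forecaster reasoned toward a barrier. It reasoned that a four-membered arrangement would force partner A to bend and would give poor overlap among the reacting atoms. The bond to be cut was thought to be short and strong, since it joins oxygen to a vinyl carbon. The forecaster argued that conjugation of the vinyl group with the oxygen lone pair would be given up with that bond, so the cost should go up further. The amino group on O9 was expected to help the attack only slightly. The forecaster concluded that the barrier would be very high.

On the geometry, the forecaster thought that attack of O9 on C6 should be the more advanced event, since it judged the carbon of partner A to be readily attacked. The contact between O8 and C4 was expected to trail, because C4 would have to rehybridise and give up conjugation. The forecaster pictured the breaking bond as stretched but still present, and it guessed a central transition state.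

Now the calculation, beginning with the geometry. In the optimised saddle point the new bond to the carbon of partner A has a C6-O9 distance of 1.50 Å at the transition state, against a C6-O9 distance of 1.36 Å at the product end of the path. On this length, the blind forecast of 1.70 Å for C6-O9 at the transition state was 0.20 Å too long. The other new bond, the one to the vinyl carbon, shows a C4-O8 distance of 1.89 Å. The forecast of 1.95 Å for C4-O8 was 0.06 Å too long, which counts as a hit. The old bond of the vinyl carbon to oxygen stands at a C4-O9 distance of 1.81 Å, set beside a C4-O9 distance of 1.37 Å at the reactant end of the path. The saddle point has a single imaginary frequency of 647i cm-1, and the path runs in one stage.

A word on terms is needed for the electronic side: by bond order is meant the Wiberg bond order in the IAO basis, by charge the IAO charge, at B3LYP-D3(BJ)/def2-SVP. The computed structure carries a bond order of 0.72 for C6-O9 at the transition state and a bond order of 0.42 for C4-O8. Beside these two it carries a bond order of 0.45 for C4-O9. As to charge flow between the two molecules, partner A has taken up 0.23 e of charge at the transition state.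

The energies follow one convention: what follows is electronic energy at ωB97M-V/def2-TZVP on geometries from B3LYP-D3(BJ)/def2-SVP in the gas phase wherever nothing else is named, with each barrier counted from the separated molecules. Splitting the climb into its parts at the level of the geometry, the 33.5 kcal/mol of electronic energy to distort partner A, the 59.9 kcal/mol of electronic energy to distort partner B and the electronic interaction energy of -29.3 kcal/mol between them add up to the barrier of 64.1 kcal/mol in electronic energy above the separated molecules at B3LYP-D3(BJ)/def2-SVP in the gas phase. The single-point energy on that geometry yields a 67.1 kcal/mol barrier in electronic energy above the separated molecules at ωB97M-V/def2-TZVP//B3LYP-D3(BJ)/def2-SVP in the gas phase. Set against this number, the blind forecast of 56.0 kcal/mol for the barrier in electronic energy above the separated molecules at ωB97M-V/def2-TZVP//B3LYP-D3(BJ)/def2-SVP in the gas phase was 11.1 kcal/mol too low.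

What remains is the position of the saddle point along the path. Measured by bond order, the three forming and breaking bonds have made 56% of their change in bond order on average at the transition state. Concerning that position, the blind forecast that the transition state would be central holds: this is a central transition state.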